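`O=[C:6]1[CH:4]=[C:3](c2ccccc2)[C@@H:9]1Br`

Apart from its phenyl group, the reactant has one ring, with four members, all of them carbon, and one of these carbons carries a carbonyl oxygen. That carbonyl carbon is C6. C6 has two ring neighbours: C4, which carries one hydrogen, and C9, which carries one hydrogen and the bromine atom. C4 is doubly bonded to C3. C3 bears the phenyl group and closes the ring by its single bond to C9. C9 therefore stands between the carbonyl carbon and the phenyl-bearing carbon, and it is drawn as a stereocentre.

The reaction as drawn is `O=[C:6]1[CH:4]=[C:3](c2ccccc2)[C@@H:9]1Br>>O=[C:6]=[CH:4]/[C:3](c1ccccc1)=[CH:9]/Br`. As drawn, from left to right, this step is an electrocyclic ring opening of a cyclobutenone to a vinylketene.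

Setting the two sides against each other gives the changes in bonding. C6-C9 breaks, and the ring is lost with it. C6-C4 rises to a double bond. C3-C9 rises to a double bond. C4-C3 drops to a single bond. The oxygen stays on C6, the phenyl group stays on C3 and the bromine stays on C9, so none of the three groups changes its point of attachment. The four carbons remain linked as an open chain running from C6 through C4 and C3 to C9. In the product C6 carries two double bonds, one to the oxygen and one to C4. C9 is the open end of the chain, and the geometry about C3-C9 is drawn as fixed.

Several things remain open. How high is the barrier on the way to breaking C6-C9? Where along the path does the transition state lie? In how many stages do the bonds change? Where does the product end lie in energy relative to the reactant end?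

Throughout, energies are given in electronic energy at B3LYP-D3(BJ)/def2-SVP in the gas phase, unless something else is named, and a barrier is counted from the minimum at the reactant end of the path. Further, by bond order is meant the Wiberg bond order in the IAO basis, by charge the IAO charge.

Along the climb the atoms to look at are C6 and C9, the pair that the ring opening separates, and 50% into the stretch of the path in which the bonds change, the electronic energy at B3LYP-D3(BJ)/def2-SVP in the gas phase stands at 20.0 kcal/mol above the minimum at the reactant end of the path; C6-C9 is 1.92 Å long (bond order 0.64). Next in view is the midpoint of the change in this bond. C6-C9 reaches half of its change at 61% of the stretch of the path in which the bonds change.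

The saddle point comes next, with the same two atoms in view. The transition state lies at 66% of that stretch. There, 66% into the stretch of the path in which the bonds change, the electronic energy at B3LYP-D3(BJ)/def2-SVP in the gas phase stands at 24.3 kcal/mol above the minimum at the reactant end of the path; C6-C9 is 2.12 Å long (bond order 0.39). Judged by how far the bond changes have come, the transition state is late. The path has a barrier in electronic energy above the minimum at the reactant end of the path at B3LYP-D3(BJ)/def2-SVP in the gas phase that comes to 24.3 kcal/mol. Beside it stands a barrier in electronic energy above the minimum at the reactant end of the path at ωB97M-V/def2-TZVP//B3LYP-D3(BJ)/def2-SVP in the gas phase that comes to 26.9 kcal/mol. Over the whole stretch, along the path the bonds change in one stage.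

What remains to inspect is the contact between C6 and C9, the two atoms that were bonded in the ring. 99% into the stretch of the path in which the bonds change, the electronic energy at B3LYP-D3(BJ)/def2-SVP in the gas phase stands at 15.7 kcal/mol above the minimum at the reactant end of the path; C6-C9 is 2.49 Å long (bond order 0.10). At 99% of that stretch the path is not yet at its end: the energy there lies 11.0 kcal/mol above the minimum at the product end of the path. The step has a reaction energy in electronic energy between the minima at the two ends of the path at B3LYP-D3(BJ)/def2-SVP in the gas phase that comes to 4.7 kcal/mol.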